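Question: how far along its path does the saddle point of this step lie, and where does that place the step among others of its class?

The reaction as drawn is `C[C:7]#[N+:4][CH2-:1].C[C:2]#[C:6]C1CCC1>>C[C:7]1=[N:4][CH2:1][C:2](C)=[C:6]1C1CCC1`. On the left, a methyl group sits on C7, and C7 is joined by a triple bond to N4. N4 in turn bears C1, a methylene end with two hydrogens. This partner, `C[C:7]#[N+:4][CH2-:1]`, carries a formal positive charge on N4 and a formal negative charge on C1. The other partner, `C[C:2]#[C:6]C1CCC1`, has a triple bond between C2 and C6. A methyl group sits on C2 and a cyclobutyl group on C6. Each of the four carbons that meet therefore has its own surroundings: C7 bears a methyl group and stands next to N4, C1 bears two hydrogens and stands next to N4, C2 bears a methyl group, and C6 bears the cyclobutyl group.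

As drawn, from left to right, this step is a 1,3-dipolar cycloaddition of a nitrile ylide to an alkyne.

Two bonds form in this step. C7-C6 forms between the carbon with the methyl group from the first partner and the carbon with the cyclobutyl group from the second. C1-C2 forms between the methylene end and the carbon with the other methyl group. No bond breaks as drawn. What changes in the remaining framework is the drawn bond multiplicity: C6-C2 is a triple bond on the left and a double bond on the right, and the triple bond at N4 is likewise drawn as a double bond in the product.

The product, `C[C:7]1=[N:4][CH2:1][C:2](C)=[C:6]1C1CCC1`, holds a five-membered ring with one nitrogen in it. Going round that ring, its members are C7, N4, C1, C2 and C6. The formal charges of the first partner are gone from this structure. C7 still bears its methyl group and is now doubly bonded to N4. C1 is a methylene group between N4 and C2. C2 still bears its methyl group, and C6 still bears the cyclobutyl group, whose own ring is drawn alike on both sides. The two methyl-bearing ring carbons flank C6.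

The remaining question concerns the path between these two structures, and the calculation answers it.

A bond's progress is the share made of its change in Wiberg bond order from end to end of the path; the energies, electronic, in the gas phase, at B3LYP-D3(BJ)/def2-SVP, count from the complex of the two partners. The barrier comes to 12.7 kcal/mol, the reaction energy to -84.6 kcal/mol. The saddle point has C7-C6 at 2.47 Å (bond order 0.20) and C1-C2 at 2.47 Å (bond order 0.21). On the mean the two forming bonds have come 19% of their way at the saddle point; the 207 steps of its class computed alike show a median of 19%, eight of ten between 16% and 20%: this step lies at that median. Of these steps the half with a reaction energy of -86.8 kcal/mol or under has its saddle points at a median of 18%, the other half at 19%: within a point of each other: in this class the two halves do not part; this step is of the less downhill half. Its class beside two others computed alike, in the order of their median reaction energies; each gives that median and the median of how far the bonds have come at the saddle points: this step's class, 207 steps: -86.8 kcal/mol, 19%; a cycloreversion of a primary ozonide to a carbonyl oxide and a carbonyl compound, 32 steps: -10.1 kcal/mol, 54%; a 1,3-shift of a silyl group from nitrogen to oxygen, 162 steps: +4.6 kcal/mol, 52%. Within 3 points of the median of this step's class: there lie eight of ten or more of its steps, and so much a next step of the class has to allow for.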